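What can be read off the drawings? The carbamoyl member, `C[CH2:6][CH2:8][O:1]C(N)=O`, and the methyl member, `C[CH2:6][CH2:8][O:1]C`, both carry a propyl chain on O1. C8 is the chain carbon bonded to O1, C6 is its neighbour in the chain, and H8 sits on C8. In both reactions C6-H8 forms, while C8-H8 and C6-C8 break. The product `C[CH3:6]` leaves, and C8 remains on O1 with one hydrogen. As drawn, C8-O1 rises to a double bond, with formal charges on both atoms. The one change is the group on O1: carbamoyl in one member, methyl in the other. That group is bonded to O1, and O1 is bonded to C8, the atom that loses both H8 and C6.

What should such a change do to the barrier? The forecaster reasoned that the barrier would depend on how well O1 could stabilise the developing carbene centre at C8. The forecaster reasoned that the lone pairs of O1 would be free to push density toward C8 in the methyl member. It reasoned that in the carbamoyl member the carbonyl would already share those lone pairs and would draw density from O1. The forecaster thought the amino group would soften that penalty. It concluded that the methyl member would have the lower barrier, and it guessed a size for the gap.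

Unless something else is named, an energy here is an electronic energy at ωB97M-V/def2-TZVP on geometries from B3LYP-D3(BJ)/def2-SVP in the gas phase, and a barrier is counted from the minimum at the reactant end of the path. On the order of the two members, the blind forecast that the methyl member would have the lower barrier holds: the barrier in electronic energy above the minimum at the reactant end of the path at ωB97M-V/def2-TZVP//B3LYP-D3(BJ)/def2-SVP in the gas phase for the carbamoyl member, 93.9 kcal/mol, is higher than that for the methyl member, 86.8 kcal/mol. The blind forecast of 5.0 kcal/mol for the gap by which the methyl member would lie below the other, both barriers taken in electronic energy above the minimum at the reactant end of the path at ωB97M-V/def2-TZVP//B3LYP-D3(BJ)/def2-SVP in the gas phase, came out 2.1 kcal/mol too small. What does the swap at O1 amount to? The barrier in electronic energy above the minimum at the reactant end of the path at ωB97M-V/def2-TZVP//B3LYP-D3(BJ)/def2-SVP in the gas phase of the carbamoyl member lies 7.1 kcal/mol above that of the methyl member.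

A barrier alone leaves open where the atoms stand at the saddle point. C8 is the reacting atom next to O1, and it holds H8 in the reactant. How long is C8-H8 at each transition state? C8-H8 at the transition state of the methyl member, 1.22 Å, is shorter than that bond at the transition state of the carbamoyl member, 1.26 Å. H8 has to reach C6, and the same question goes to that distance. C6-H8 at the transition state of the methyl member, 1.41 Å, is longer than that bond at the transition state of the carbamoyl member, 1.30 Å. Within each saddle point, how do the two distances to H8 compare? C8-H8 at the transition state of the methyl member, 1.22 Å, is shorter than C6-H8, 1.41 Å, and C8-H8 at the transition state of the carbamoyl member, 1.26 Å, is shorter than C6-H8, 1.30 Å.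

Distances are one measure and bond orders another. The bond orders are of Wiberg's kind, in the IAO basis, at B3LYP-D3(BJ)/def2-SVP. How far have the two bonds to H8 come? The share of its change in bond order that C8-H8 has made at the transition state of the carbamoyl member, 43%, is larger than that at the transition state of the methyl member, 34%, and the share of its change in bond order that C6-H8 has made at the transition state of the carbamoyl member, 43%, is larger than that at the transition state of the methyl member, 34%. What of the carbon-carbon bond that breaks? The two members are about the same in the C6-C8 distance and the share of its change in bond order that C6-C8 has made, all at the transition state.

Where does the step end? The reaction energy in electronic energy between the minima at the two ends of the path at ωB97M-V/def2-TZVP//B3LYP-D3(BJ)/def2-SVP in the gas phase for the methyl member, 65.0 kcal/mol, is lower than that for the carbamoyl member, 81.1 kcal/mol. Does the C6-H8 distance at the transition state go along with the barrier here? In this pair the lower barrier in electronic energy above the minimum at the reactant end of the path at ωB97M-V/def2-TZVP//B3LYP-D3(BJ)/def2-SVP in the gas phase goes with the longer C6-H8 distance at the transition state.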